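We start from the reaction as drawn: `[H]/N=C(/C)[O:2][C:7](N)=O.[H][H]>>[H]/N=C(/C)[OH:2].N[CH:7]=O`. Of the atoms that change partners, is it the bridging oxygen between the imidate carbon and the carbamoyl carbon whose charge changes most in the negative direction on the way to the transition state?

An acetimidate group is joined through oxygen to a carbamoyl group, and dihydrogen sits beside it. The reactants are `[H]/N=C(/C)[O:2][C:7](N)=O` and `[H][H]`, the products `[H]/N=C(/C)[OH:2]` and `N[CH:7]=O`. C7-Ha forms, O2-Hb forms, Hb-Ha breaks, O2-C7 breaks, and the reacting atoms make a ring of four atoms at the transition state. For both ends we keep in mind that where the path begins and where it ends, the molecules lie side by side in one complex.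

In e, and in the order reactant end of the path, transition state, product end, the named atoms bear these IAO charges, at B3LYP-D3(BJ)/def2-SVP: Ha -0.01, -0.09, 0.11; Hb 0.00, 0.21, 0.35; O2 -0.37, -0.53, -0.50; C7 0.58, 0.53, 0.32.

O2 is the oxygen that links the imidate carbon to the carbonyl carbon of the carbamoyl group, and the largest shift toward negative charge among the named atoms on the way to the transition state is O2's: 0.16 e. Hb is the hydrogen of dihydrogen that ends up bonded to this oxygen as the hydroxyl hydrogen of the imidic acid, and the largest shift toward positive charge among the named atoms on the way to the transition state is Hb's: 0.21 e. Of the whole shift in charge on the named atoms about half lies before the transition state.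

Bond by bond, the Wiberg order (IAO basis, at B3LYP-D3(BJ)/def2-SVP) at the reactant end of the path, the transition state, the product end: C7-Ha 0.00, 0.28, 0.88; O2-Hb 0.01, 0.30, 0.86; Hb-Ha 0.99, 0.47, 0.00; O2-C7 0.99, 0.35, 0.01.

O2-C7 is the ester-type link of the carbamoyl carbon, C7-Ha the formyl bond of the formamide product, and of the bonds that form or break, O2-C7, which breaks, has come furthest at the transition state, 65% of its change in bond order, and C7-Ha, which forms, least, 32%. Reactant end of the path, transition state, product end: in that order, the sum of the Wiberg orders of the changing bonds that end at one atom: O2 (O2-Hb and O2-C7): 1.00, 0.65, 0.87, the transition state's the lowest of the three; Hb (O2-Hb and Hb-Ha): 1.00, 0.77, 0.86, the transition state's neither the lowest nor the highest of the three by as much as 0.10.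

For this four-atom exchange at O2 and C7 the calculation finds a barrier of 71.3 kcal/mol in electronic energy above the separated molecules at ωB97M-V/def2-TZVP//B3LYP-D3(BJ)/def2-SVP in the gas phase.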